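`[CH:5]#[N+:9][CH2-:2].CC(C)C[C:4]#[CH:8]`

Which bonds have to be made, and which broken, between C5, C4, C2 and C8? Read them off the drawing: `[CH:5]#[N+:9][CH2-:2].CC(C)C[C:4]#[CH:8]>>CC(C)C[C:4]1=[CH:8][CH2:2][N:9]=[CH:5]1`. As drawn, from left to right, this step is a 1,3-dipolar cycloaddition of a nitrile ylide to an alkyne. On the left you have two molecules. One is `[CH:5]#[N+:9][CH2-:2]`, where C5 carries one hydrogen and is triply bonded to N9, which bears a formal positive charge; C2, a methylene end, bears the formal negative charge. The other is `[CH:8]#[C:4]CC(C)C`, where C8 carries one hydrogen and C4 carries the isobutyl group. What is new on the right? C5-C4 forms and C2-C8 forms, and the product `CC(C)C[C:4]1=[CH:8][CH2:2][N:9]=[CH:5]1` is one neutral molecule, a ring of five atoms. And what is gone? You lose no bond outright: C4-C8 is a triple bond on the left and a double bond on the right, and the carbon-nitrogen triple bond between C5 and N9 is a double bond on the right as well.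

Everything here is at B3LYP-D3(BJ)/def2-SVP in the gas phase, the geometries and harmonic frequencies too; the two reaction energies told here are taken between the separate, relaxed molecules of the two sides, as the product side's energy less the reactant side's; the class is one in which two molecules become one; 298.15 K, every species an ideal gas at 1 atm. For this step the calculation gives a reaction energy of -91.4 kcal/mol in electronic energy and of -72.8 kcal/mol in free energy: its correction is +18.6 kcal/mol. By itself the entropy term is +14.0 kcal/mol: of two molecules' translation and rotation only one molecule's is left in the product; beside the entropy term stands +4.6 kcal/mol of zero-point energy and thermal enthalpy. Over 22,021 computed steps of every class in which two molecules become one (up to 28 non-hydrogen atoms), the corrections centre on a median of +18.1 kcal/mol, with four in five between +16.1 kcal/mol and +19.7 kcal/mol; for a similar step of a class not counted here: add 18.1 kcal/mol to its electronic reaction energy; margin 2.0 kcal/mol. That margin comes from the classes counted, most of them cycloadditions, and does not hold for every class: many steps that join two molecules add only about 15 kcal/mol. +19.5 kcal/mol is the median correction of 296 counted steps of this one class; four in five of them lie from +18.7 kcal/mol to +20.5 kcal/mol; this step lies under that range. With the class known, add 19.5 kcal/mol to a further step's electronic reaction energy to get the one in free energy, with a margin of 1.0 kcal/mol, as far as that range reaches from the median; neither margin says how accurate a reaction energy is at this level: each measures the spread of the correction. The coarser rule, worked on this step, gives -73.3 kcal/mol where the calculation has -72.8 kcal/mol: 0.5 kcal/mol apart, inside the coarser rule's margin of 2.0 kcal/mol. Worked with the class's median, -91.4 kcal/mol plus 19.5 kcal/mol comes to -71.9 kcal/mol, 0.9 kcal/mol from the computed -72.8 kcal/mol, inside the class's margin of 1.0 kcal/mol; the nearer estimate is the coarser one; since the class's margin is the longer side of the class's range, a step beyond the end nearer the median can still lie inside that margin.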